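I begin with what stays the same: every bond survives the step, and start and end share one drawing. Case A is this: `C[O:5][C:7](=O)[c:11]1[c:1](-[n:8]2[n:4]c(C(F)(F)F)c[c:6]2[C:9](Nc2ccc(S(=O)(=O)N3CCCC3)cc2)=[O:10])[cH:2]cc[cH:12]1`. Case B is this: `CC1(C)CCCc2c1c[cH:24][c:20](-[c:16]1[c:13]([C:15](=[O:17])[OH:19])[c:14](C)c[o:21]1)[c:22]2[OH:23]`. The step, each time, is the passage of two linked aromatic rings through one plane. I look at the axes first. Both geometries and energies are those of OrbMol v2 (a neural network potential). In case A, N8-C1 joins a pyrazole ring to a benzene ring. In case B, C20-C16 joins a benzene ring to a furan ring. Both axes link a six-membered ring to a five-membered ring. Around N8-C1 of case A, C11 bears an acyl carbon, C2 bears a hydrogen, C6 bears an acyl carbon and N4 is bare. Next to the axis of case B, C24 bears a hydrogen, C22 bears a hydroxy group, O21 is bare and C13 bears an acyl carbon. I see one shared pattern: each five-membered ring has a bare atom on one edge and an acyl carbon on the other. I see one difference too: only case B holds a hydroxy group beside its axis, and case A holds a methyl ester on the six-membered side.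

I take case A now. In the flat form of case A C6 lines up with C2, and N4 with C11. The twist about N8-C1 of case A reads 3° in the transition state, against about 50° in the form it leaves and about 70° in the form it reaches. The torsion C6-N8-C1-C11 of case A measures 174° in the transition state. I label the atoms: O10 is the amide oxygen, and H2 sits on the benzene ring. At the transition state, where C6 of case A meets C2, O10···H2 is down to 2.18 Å. On the edge where N4 of case A faces C11, the closest contact at the saddle point is N4···C7 at 2.55 Å. In the form it leaves N8-C1 of case A is 1.43 Å, at the transition state 1.44 Å, in the form it reaches 1.43 Å. The angle C6-N8-C1 of case A moves from 131° through 132° at the saddle to 128°. C7 is the ester carbon, and C9 is the amide carbon. C7-C11 of case A turns as well on the way. C6-C9 of case A turns as well on the way. Counting starts at the first minimum, with gas-phase electronic energy. I get a climb of 11.3 kcal/mol to the saddle point for case A. A single starting conformer stands behind each barrier. Counted from the start, the final form of case A is 2.4 kcal/mol higher. I also note a barrier of 8.9 kcal/mol for the way back of case A. The potential approximates ωB97M-V with def2-TZVPD.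

Now I turn to the other drawing. Going through the plane brings C22 of case B past O21 and C24 past C13. The twist about C20-C16 of case B goes from about 45° in the form it leaves to 11° in the transition structure and to about 45° in the form it reaches. The dihedral angle C22-C20-C16-C13 of case B is 166° at the saddle point. H23 is the hydroxy hydrogen, and O21 is the furan oxygen. Where C22 of case B passes O21, H23···O21 closes to 1.77 Å at the saddle. Where C24 of case B passes C13, the nearest approach is H24···O19 at 2.15 Å. C20-C16 of case B is 1.46 Å in the form it leaves, 1.47 Å at the saddle and 1.46 Å in the form it reaches. The angle C20-C16-O21 of case B is 116° at all three points. C15 is the acid carbon. C13-C15 of case B turns as well on the way. The step then takes a barrier of 3.9 kcal/mol for case B. The end minus the start of case B comes to 0.0 kcal/mol, and the two count as level. A single way over the top was located per molecule, and more may exist. I set the barriers side by side. From case B to case A the barrier goes up by 7.4 kcal/mol. I look back at the drawings: the far end of case A carries a pyrrolidine sulfonamide, and case B carries a fused saturated ring with methyl groups. The molecules differ in more than the groups beside the axis.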